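The forecaster saw only the drawn structures, the bonds that change, and the level and medium in which the answer was wanted; no energy, length or bond order of the calculation was before it. The reaction is `[H]/[N:8]=[CH:1]\O.C/[CH:4]=[C:5](/C)[NH2:7]>>[H]/[N:7]=[C:5](\C)[CH:4](C)[CH:1](O)[NH2:8]`, and partner A is `C/[CH:4]=[C:5](/C)[NH2:7]`, which bears C4, C5, H7 and N7, and partner B is `[H]/[N:8]=[CH:1]\O`, which bears C1 and N8. Read off the drawing, C4-C1 forms between the two molecules, H7-N8 forms as well, and N7-H7 breaks. The hydrogen H7 thus moves from one nitrogen to the other within the same step. The reacting atoms C1, C4, C5, N7, H7 and N8 make up a ring of six atoms at the transition state. In the product C1 carries a hydroxyl group and an amino group, C4-C5 has dropped from a double to a single bond, and N7 is bound to C5 by a double bond.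

The forecaster reasoned that the lone pair on N7 pushes electron density onto C4 and makes that carbon a strong nucleophile. It reasoned that the two methyl groups add some further donation. To the forecaster C1 was an electrophile weakened by its hydroxyl group, so the step should not be very fast. From this pairing of a moderate donor with a weakened acceptor the forecaster expected a barrier of middling height for a cyclic transfer. For the new carbon-carbon contact it guessed a value that it thought typical of a six-membered transition state of this sort. The new bond from nitrogen to hydrogen should, in the forecaster's view, still be clearly stretched at the saddle point. The forecaster argued that hydrogen transfers of this type usually pass through a point where both partial bonds are roughly midway, and it concluded that the transition state would be central.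

The calculation is taken up at the geometry of the saddle point. The optimised structure has C4-C1 measuring 2.27 Å at the transition state, against C4-C1 measuring 1.54 Å at the product end of the path. On this carbon-carbon distance, the blind forecast of 2.15 Å for C4-C1 at the transition state came out 0.12 Å too short, which counts as a hit. The travelling hydrogen comes next: the saddle point shows H7-N8 measuring 1.23 Å and N7-H7 measuring 1.36 Å. The forecast of 1.35 Å for H7-N8 came out 0.12 Å too long, which counts as a hit.

How far has each bond come at that point? For what follows, charges are IAO charges and bond orders are Wiberg bond orders in the IAO basis, at B3LYP-D3(BJ)/def2-SVP. In these terms C4-C1 stands at 35% of its change in bond order at the transition state, while H7-N8 stands at 56% of its change in bond order and N7-H7 stands at 57% of its change in bond order. For the two bonds to H7, along the path N7-H7 and H7-N8 change together. Over all three, on average the three forming and breaking bonds stand at 49% of their change in bond order at the transition state. As to the place of the saddle point on the path, the blind forecast that the transition state would be central holds: the saddle point is central.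

The energies remain. Their convention is stated once: the level is ωB97M-V/def2-TZVP//B3LYP-D3(BJ)/def2-SVP in the gas phase and the energies are given in electronic energy, unless something else is named; a barrier is counted from the complex of the two partners. The two minima at the ends of the path are linked by a -13.1 kcal/mol reaction energy in electronic energy between the minima at the two ends of the path at ωB97M-V/def2-TZVP//B3LYP-D3(BJ)/def2-SVP in the gas phase. The price of bringing each molecule into its shape in the cyclic arrangement is given fragment by fragment: the electronic distortion energy of partner A at B3LYP-D3(BJ)/def2-SVP in the gas phase, 46.4 kcal/mol, is larger than that of partner B, 10.9 kcal/mol. For the height of the saddle point, on the geometries optimised at B3LYP-D3(BJ)/def2-SVP, the saddle point's and those of the minima on both sides, the barrier in electronic energy above the complex of the two partners in the gas phase comes to 27.0 kcal/mol at B3LYP-D3(BJ)/def2-SVP, 31.4 kcal/mol at M06-2X/def2-TZVP and 32.8 kcal/mol at ωB97M-V/def2-TZVP. Set against the last of these values, the blind forecast of 24.0 kcal/mol for the barrier in electronic energy above the complex of the two partners at ωB97M-V/def2-TZVP//B3LYP-D3(BJ)/def2-SVP in the gas phase came out 8.8 kcal/mol too low.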